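The question is how high the barrier is for the step `CC(C)/[CH:8]=[S+:6]/[O-:1].c1coc([CH:3]=[CH2:5])c1>>CC(C)[C@@H:8]1[S:6][O:1][C@H:3](c2ccco2)[CH2:5]1`, how long the two forming bonds are at the transition state, and where on the path that transition state lies.

The forecaster saw the structures, the bonds that change, the level and the medium; it saw no number of the calculation. As drawn, from left to right, this step is a 1,3-dipolar cycloaddition of a sulfine (a thiocarbonyl oxide) to an alkene. Partner A is `CC(C)/[CH:8]=[S+:6]/[O-:1]`, which bears O1, S6 and C8, and partner B is `[CH2:5]=[CH:3]c1ccco1`, which bears C3 and C5.

Read off the drawing, partner A carries an isopropyl group on C8, a formal positive charge on S6 and a formal negative charge on O1. Partner B carries a vinyl group on a furan ring, with C3 as the vinyl carbon attached to that ring and C5 as the methylene end. Two bonds form, C8-C5 and O1-C3, and they close a ring of five atoms: C8, S6, O1, C3 and C5. C8-S6 drops to a single bond, and C5-C3 drops to a single bond. In the drawn product the formal charges on S6 and O1 are gone, C3 bears the furan ring, and C8 bears the isopropyl group.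

The forecaster reasoned that the furan oxygen would push electron density into the vinyl group. It expected C5 to be the nucleophilic end of partner B and C8 to be the electrophilic end of partner A. In the forecaster's view, attack of C5 on C8 would be the main interaction. It expected C8-C5 to be the shorter forming bond at the transition state, and it expected O1-C3 to stay long. The forecaster argued that the furan ring on C3 would stabilise a partial positive charge there, which would permit that long contact. The forecaster judged partner A to be only moderately activated. It judged partner B to be a simple olefin with no strong polarisation. From these two points the forecaster inferred a figure for the barrier above the complex of the two partners. The forecaster pictured both forming bonds as still long against their final lengths. It thought the reorganisation of the bonding would be roughly midway, and it concluded that the transition state would be central.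

Now the optimised geometry. The carbon-carbon contact comes out with C8-C5 at 2.11 Å at the transition state. The forecast of 2.15 Å for C8-C5 was 0.04 Å too long, which counts as a hit. For the carbon-oxygen contact, the same structure has O1-C3 at 2.75 Å. The forecast of 2.45 Å for O1-C3 was 0.30 Å too short. The path ends with C8-C5 at 1.54 Å at the product end of the path and O1-C3 at 1.45 Å.

How far have the two new bonds come at the saddle point? Charges are IAO charges and bond orders are Wiberg bond orders in the IAO basis, at B3LYP-D3(BJ)/def2-SVP. The bond order of C8-C5 at the transition state, 0.45, is larger than that of O1-C3, 0.12. C8-C5 has made 43% of its change in bond order at the transition state, and O1-C3 has made 12% of its change in bond order. The two forming bonds have made 28% of their change in bond order on average, and the computed structure has a synchronicity of 0.44 at the transition state. Inside the two partners the bonds carry a C8-S6 bond order of 1.27 at the transition state, a C5-C3 bond order of 1.47 and an S6-O1 bond order of 1.19. As for the position of the saddle point, the blind forecast that the transition state would be central does not hold: the saddle point is early. The path runs in two stages through a single transition state, with no minimum between them.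

Where does the charge go on the way up? Partner A has taken up 0.10 e of charge at the transition state, and partner B has given up 0.10 e of charge at the transition state. The two carbons of the new carbon-carbon bond start with -0.38 e on C8 at the reactant end of the path and -0.30 e on C5. The same two atoms then carry -0.30 e on C8 at the transition state and -0.27 e on C5.

That leaves the energy. Unless something else is named, an energy here is an electronic energy at ωB97M-V/def2-TZVP on geometries from B3LYP-D3(BJ)/def2-SVP in the gas phase, and a barrier is counted from the complex of the two partners. Over the whole step the calculation gives a -28.5 kcal/mol reaction energy in electronic energy between the minima at the two ends of the path at ωB97M-V/def2-TZVP//B3LYP-D3(BJ)/def2-SVP in the gas phase. The barrier in electronic energy above the complex of the two partners in the gas phase, always with the saddle point and the minima on both sides as optimised at B3LYP-D3(BJ)/def2-SVP, comes to 8.7 kcal/mol at B3LYP-D3(BJ)/def2-SVP, 12.2 kcal/mol at M06-2X/6-311+G(d,p), 11.6 kcal/mol at M06-2X/6-31G(d), 16.7 kcal/mol at ωB97X-D/def2-TZVP and 16.5 kcal/mol at ωB97M-V/def2-TZVP. The blind forecast of 18.0 kcal/mol for the barrier in electronic energy above the complex of the two partners at ωB97M-V/def2-TZVP//B3LYP-D3(BJ)/def2-SVP in the gas phase was 1.5 kcal/mol too high, which counts as a hit.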